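The reaction `CC(C)/[CH:8]=[S+:9]/[O-:4].CC(=O)[C:5](C)=[CH2:2]>>CC(=O)[C@@:5]1(C)[C@@H:8](C(C)C)[S:9][O:4][CH2:2]1` has two bonds to make, C8-C5 and O4-C2, and no bond to break outright. As drawn, from left to right, this step is a 1,3-dipolar cycloaddition of a sulfine (a thiocarbonyl oxide) to an alkene. This sulfine has two forms, and this step starts from the one with the larger group on carbon across from the oxygen; its barrier and reaction energy count from that form alone. The sulfine is `CC(C)/[CH:8]=[S+:9]/[O-:4]`: C8 carries one hydrogen and an isopropyl group and is doubly bonded to S9, and S9 bears O4. As drawn, S9 holds a positive formal charge and O4 a negative one. The three atoms C8, S9 and O4 form the dipole, with S9 as its middle atom. The alkene is `[CH2:2]=[C:5](C)C(C)=O`: its double bond joins C5, which carries a methyl group and an acetyl group, to C2, a methylene end with two hydrogens. C8-S9 drops to a single bond, and C5-C2 drops to a single bond. The product `CC(=O)[C@:5]1(C)[CH2:2][O:4][S:9][C@@H:8]1C(C)C` is an uncharged five-membered ring with sulfur and oxygen side by side, in which C5 now bears four carbon neighbours and C8 bears S9, C5, the isopropyl group and one hydrogen. At the saddle point the reacting atoms form a ring of five atoms, and the shape is endo, with the acetyl carbonyl group s-trans to the C5-C2 double bond. One level throughout, B3LYP-D3(BJ)/def2-SVP, geometries and harmonic frequencies included; 298.15 K, ideal gases at 1 atm each; in this class two molecules meet at the saddle point; each barrier is taken from the separated molecules. To reach a free energy of activation the electronic barrier is corrected for zero-point energy, for thermal enthalpy and, through minus the temperature times its change, for entropy. A correction of +15.6 kcal/mol leads from this step's barrier of 4.1 kcal/mol in electronic energy to 19.7 kcal/mol in free energy. Taken alone the entropy term amounts to +14.7 kcal/mol; joining two freely moving molecules into one unit at the saddle point trades translation and rotation for vibration. Four in five of 491 counted steps of the class show a correction from +14.0 kcal/mol to +15.8 kcal/mol, median +14.9 kcal/mol; this step's correction lies inside that range. With 14.9 kcal/mol added, the electronic barrier met the barrier in free energy within 0.9 kcal/mol in at least four of five counted steps; the same serves for a further step of the class. The rule's answer for this step is 19.0 kcal/mol, the calculated barrier 19.7 kcal/mol; they part by 0.7 kcal/mol: inside the margin.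

How often such an estimate holds was counted on some computed cases of the class; for further cases it may hold less often.

The def2-SVP basis is too small for the bonds of oxidised sulfur. B3LYP-D3(BJ)/def2-SVP puts this step's electronic barrier too low: on the same geometries ωB97M-V/def2-TZVP gives 16.6 kcal/mol.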